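`O[CH:8]=[O:3].C/[CH:9]=[C:7](/C)N`

The bonds of this step change in a ring of four reacting atoms at the saddle point: C7, C9, C8 and O3. These atoms come from two molecules, and the reaction as drawn is `O[CH:8]=[O:3].C/[CH:9]=[C:7](/C)N>>C[C@H:9]1[C@@H:8](O)[O:3][C@@:7]1(C)N`. The bonds that change in this step: a carbon-carbon bond forms, a carbon-oxygen bond forms, a carbon-carbon double bond becomes a single bond and a carbon-oxygen double bond becomes a single bond; the members of its class, steps that start from two molecules, drawn from a public data set and recomputed here, share this pattern. The sorting looks at the changing bonds and at which of them share an atom, at nothing beyond in the molecules; the members hold up to 10 non-hydrogen atoms.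

What are the two molecules? One is formic acid, `[O:3]=[CH:8]O`. Its carbon, C8, carries a hydrogen and a hydroxyl group and is double-bonded to O3. The other is the enamine `C/[CH:9]=[C:7](/C)N`, with its double bond between C7 and C9. C7 carries a methyl group and an amino group; C9 carries a methyl group and a hydrogen.

Which bonds change between these atoms? C9-C8 forms, joining the acid carbon to the methyl-bearing alkene carbon that also has the hydrogen. C7-O3 forms, joining the carbon with the amino group to the carbonyl oxygen. C7-C9 drops to a single bond, and C8-O3 drops to a single bond.

What is new in the product? The new ring of `C[C@H:9]1[C@@H:8](O)[O:3][C@@:7]1(C)N` holds O3 between C7 and C8, and C9 links C7 to C8. C7 now bears the amino group, a methyl group and the ring oxygen; C8 bears the hydroxyl group, a hydrogen and the ring oxygen. Each of the three ring carbons is a drawn stereocentre.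

Both barriers count from the separated molecules, at B3LYP-D3(BJ)/def2-SVP, with geometries and harmonic frequencies of that level, as ideal gases at 298.15 K and 1 atm each; in this class two molecules meet at the saddle point. Three terms lead from the electronic barrier to the free energy of activation: zero-point energy, thermal enthalpy, and minus the temperature times the entropy, each as a change. This step's barrier goes from 35.6 kcal/mol in electronic energy to 49.7 kcal/mol in free energy: by +14.1 kcal/mol. +13.9 kcal/mol is the entropy term by itself: where two molecules moved and turned freely, one unit does so at the saddle point, and the rest has become vibration.

+13.7 kcal/mol is the median correction over 181 of the class's steps, and +12.1 kcal/mol to +15.3 kcal/mol holds four in five of them; the step told here lies inside that range. For a further step of the class: its electronic barrier plus 13.7 kcal/mol, margin 1.6 kcal/mol: enough in at least four of five counted steps. For this step the sum is 49.3 kcal/mol, the computed barrier 49.7 kcal/mol: a gap of 0.4 kcal/mol, inside the margin.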